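`C=[C:5]1[O:7][C:3](=O)[C@@:9]1(C)COC(C)=O`

C9-C5 and C3-O7 are the bonds at issue in `C=[C:5]1[O:7][C:3](=O)[C@@:9]1(C)COC(C)=O>>C=[C:5]=[O:7].CC(=O)OC[C:9](C)=[C:3]=O`. The step drawn here, read from left to right, is a [2+2] cycloreversion of a 4-alkylidene beta-lactone to two ketenes. The reactant, `C=[C:5]1[O:7][C:3](=O)[C@@:9]1(C)COC(C)=O`, is a single molecule built on a ring of four atoms: three carbons and one oxygen. In the drawing, C5 carries an exocyclic methylene group, C3 an exocyclic carbonyl oxygen, and C9, a stereocentre, a methyl group and an acetoxymethyl group. C9-C5 breaks, and this parts the ring carbon with the methylene group from the quaternary carbon. C3-O7 breaks in the same step, and this parts the carbonyl carbon from the ring oxygen. These two bonds are opposite edges of the ring. Neither is replaced by a bond between atoms that were apart in the reactant: C9-C3 rises to a double bond, and O7-C5 rises to a double bond. One product, `C=[C:5]=[O:7]`, is the unsubstituted ketene, with C5 as its central carbon and O7 as its oxygen. The other product, `CC(=O)OC[C:9](C)=[C:3]=O`, is a disubstituted ketene, with C3 as its central carbon and C9 as its substituted end, where the drawing marks no stereocentre. The two reaction energies told here are taken between the separate, relaxed molecules of the two sides, as the product side's energy less the reactant side's; in this class one molecule becomes two; geometries, harmonic frequencies and energies are all computed at B3LYP-D3(BJ)/def2-SVP in the gas phase. This step's reaction energy: 29.8 kcal/mol in electronic energy, 25.2 kcal/mol with zero-point energy; the correction is -4.6 kcal/mol. Zero-point energy is what vibrations hold even at absolute zero; two molecules made from one have fewer vibrations together than the one had. Across all classes, over 8,144 computed steps in which one molecule becomes two (none larger than 24 non-hydrogen atoms), the corrections have their median at -3.8 kcal/mol; -5.0 kcal/mol to -2.4 kcal/mol holds four in five; without a class to go by, the estimate is the electronic reaction energy less 3.8 kcal/mol, give or take 1.4 kcal/mol. In this one class 54 steps are counted: median correction -4.9 kcal/mol, four fifths of them between -5.3 kcal/mol and -4.5 kcal/mol; this step lies inside that range. With the class known, take 4.9 kcal/mol off a further step's electronic reaction energy to get the one with zero-point energy, with a margin of 0.4 kcal/mol, that range's farthest reach from its median; such a margin covers the correction alone and says nothing of how accurate either reaction energy is. Worked on this step, the rule by the count of molecules gives 26.0 kcal/mol; computed: 25.2 kcal/mol; 0.8 kcal/mol apart, inside the count's margin of 1.4 kcal/mol. The class's rule yields 29.8 kcal/mol less 4.9 kcal/mol, that is 24.9 kcal/mol, and leaves 0.3 kcal/mol to the computed 25.2 kcal/mol: inside the class's margin of 0.4 kcal/mol; here the class's rule comes nearer.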